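The structures as drawn are `[O-:5][c:7]1c2c(c(c(OC)c1)C(C)=O)OC(C=C2)(C)C.C=C[CH2:1][Br:8]>>c12C=CC(Oc2c(C(C)=O)c(OC)c[c:7]1[O:5][CH2:1]C=C)(C)C.[Br-:8]`. In the substrate, O5 carries the formal negative charge and sits on the ring carbon C7. That benzene ring also bears a methoxy group and an acetyl group, with the acetyl group para to C7. One neighbour of C7 is a ring carbon bearing hydrogen. The other is a fused carbon that carries the carbon-carbon double bond of a second ring, and this ring also holds a ring oxygen and a carbon with two methyl groups. In the allyl bromide, C1 is a methylene carbon that bears Br8 and a vinyl group.

The change drawn is a displacement of halide from an alkyl halide by an aryloxide. Two bonds are at stake: O5-C1 forms and C1-Br8 breaks.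

What would one expect from these groups alone? The forecaster judged the oxide a poor nucleophile for an anion. It reasoned that the acetyl group should delocalize the charge into its carbonyl, and that this should raise the barrier. The forecaster expected the vinyl group on C1 to stabilize the transition state by overlap with the bonds at that carbon. It thought bromide a good leaving group. The forecaster concluded that the barrier should come from a balance of these effects. It reasoned that a weak nucleophile should give a fairly late transition state.

The optimised saddle point has 2.04 Å for O5-C1 and 2.49 Å for C1-Br8 at the saddle. The reactant has C1-Br8 measuring 1.98 Å at the reactant end of the path. The product has O5-C1 at 1.43 Å at the path's end. The blind forecast of 2.03 Å for O5-C1 at the saddle turned out 0.01 Å too short. Turning to the bond that breaks, the forecast of 2.38 Å for C1-Br8 ended up 0.11 Å too short.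

How far has each bond changed at the saddle point? GFN2-xTB provided the Wiberg bond orders and the charges. The calculation gives O5-C1 with a bond order of 0.31 at the saddle point, C1-Br8 with a bond order of 0.45 and C7-O5 with a bond order of 1.34.

Which partner gives electrons? The substrate has given up charge at the transition state, and the allyl bromide has taken up charge at the transition state.

How high is the climb? Both geometries and energies stem from OrbMol v2, which is a neural network potential. Barriers count from the two partners' complex, as gas-phase electronic energy, if nothing else is said. The calculation arrives at a 16.4 kcal/mol barrier. The blind guess of 14.0 kcal/mol for the barrier was 2.4 kcal/mol too low. The barrier comes from a single initial conformer. The potential imitates ωB97M-V/def2-TZVPD.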